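`CS[C:3](=[S:9])[O:1][C@@H:6](C(F)(F)F)[CH3:4]>>CS[C:3]([SH:9])=[O:1].FC(F)(F)[CH:6]=[CH2:4]`

`CS[C:3](=[S:9])[O:1][C@@H:6](C(C)(C)C)[CH3:4]>>CS[C:3]([SH:9])=[O:1].CC(C)(C)[CH:6]=[CH2:4]`

Each of the two reactions drawn here, read from left to right, is a Chugaev elimination.

Same in both reactions: the reactant is a methyl xanthate of a secondary alcohol. C3 carries the thione sulfur S9, a methylthio group and the oxygen O1, and O1 links C3 to the secondary carbon C6. C6 also bears one hydrogen and the methyl carbon C4, and H4 is one of the hydrogens on C4. The bond changes are shared too. H4-S9 forms, H4-C4 breaks and C6-O1 breaks. C4-C6 rises to a double bond, O1-C3 rises to a double bond, and C3-S9 drops to a single bond. At the transition state the reacting atoms C3, S9, H4, C4, C6 and O1 form a ring of six atoms. The one change is the remaining substituent on C6: a trifluoromethyl group in the trifluoromethyl member, a tert-butyl group in the tert-butyl member. This group stands outside the ring, directly on C6, an atom that loses a bond. One product in both cases is a thiocarbonate with a carbonyl at C3, the methylthio group and a thiol sulfur, S9, holding H4. The other is an alkene with its double bond between C4 and C6, the changed group still on C6.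

One set of geometries, from B3LYP-D3(BJ)/def2-SVP, serves both kinds of energy, and the harmonic frequencies come from there too; every barrier below is computed at B3LYP-D3(BJ)/def2-SVP in the gas phase; which barrier is the lower is said only for gaps over 1.0 kcal/mol; the two barriers have the same kind of zero: the reactant at its lowest located minimum; 298.15 K and 1 atm, ideal gas, are the conditions of the free energies.

The trifluoromethyl member comes to a barrier of 42.5 kcal/mol in electronic energy, the tert-butyl member to one of 31.3 kcal/mol; the tert-butyl member's is the lower by 11.2 kcal/mol.

In free energy, the trifluoromethyl member has a barrier of 37.6 kcal/mol and the tert-butyl member one of 26.9 kcal/mol; the tert-butyl member's is the lower by 10.7 kcal/mol.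

With the change of the kind of energy the trifluoromethyl member's barrier moves by -4.9 kcal/mol and the tert-butyl member's by -4.4 kcal/mol; the gap between the two, counted as the tert-butyl member's barrier less the trifluoromethyl member's, changes from -11.2 kcal/mol to -10.7 kcal/mol, by 0.5 kcal/mol.

Across 117 counted pairs of 137 reactions in this class, the median size of a barrier's move is 5.1 kcal/mol, that of a gap's move 0.7 kcal/mol; 1.3 kcal/mol or less is the move of eight gaps in ten; where the gap is called in electronic energy, in 85 pairs, the order holds in free energy in 71, turns in none and is too close to call in 14; this pair is among those counted.

If a further pair of this class is in question, the gap in free energy is estimated as the gap in electronic energy, plus or minus 1.3 kcal/mol in eight cases of ten; against a gap's 0.7 kcal/mol, a barrier's own median move is 5.1 kcal/mol: twice as much or more; how true the harmonic treatment is lies outside these numbers.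

The gap of this pair moves by 0.5 kcal/mol, which lies within the 1.3 kcal/mol that covers eight cases of ten; and the order stands: the lower barrier is the tert-butyl member's in electronic energy and in free energy.

How often such an estimate holds was counted on some computed cases of the class; for further cases it may hold less often.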